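What does it cost to make the one new carbon-carbon bond in this step? Here is the step as drawn: `[cH:8]1[cH:2]c(N(CC)C)nc(n1)-c1cccc(c1)NC(=O)Nc1ccc(C#N)cc1.[CH3:4]>>N#Cc1ccc(cc1)NC(=O)Nc1cc(ccc1)C1N=[CH:8][C@H:2]([CH3:4])[C](N(CC)C)N=1`.

The step is an addition of a small carbon radical to a ring carbon of a six-membered aromatic ring.

Take the structures one at a time. The substrate has a six-membered ring with two nitrogens, and C2 and C8 are the two neighbouring ring carbons that each carry a hydrogen. C8 sits next to a ring nitrogen. C2 sits next to the ring carbon that carries the ethyl(methyl)amino group. The remaining ring carbon lies between the two nitrogens and carries a benzene ring, joined through a urea to a second benzene ring with a cyano group. C4 is the carbon of the methyl radical.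

One bond forms, C2-C4, and none breaks. C2-C8 becomes single. In the product C2 carries its hydrogen and the methyl group, C8 has a double bond to its ring nitrogen, and the carbon bearing the amino group is drawn as the radical centre.

How close must C4 come to C2 at the saddle? And how far has C2-C8 stretched there? The substrate has C2-C8 measuring 1.37 Å at the reactant end. The saddle point shows C2-C4 measuring 2.24 Å at the saddle, and with it a C2-C8 distance of 1.39 Å at the saddle point. The product has C2-C4 at 1.54 Å at the product end and a C2-C8 distance of 1.50 Å at the product end of the path.

Now the energies: barriers count from the separate molecules, in gas-phase free energy (1 atm, 298 K, low modes treated after Grimme).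

OrbMol v2 (a neural network potential) produced energies and geometries.

So what is the price of the new bond? This addition has a barrier of 17.0 kcal/mol. And where does the step finish? The balance of the two sides is a -10.1 kcal/mol reaction energy between the isolated, relaxed molecules of the two sides. The path began from one starting conformer. The potential approximates ωB97M-V in def2-TZVPD. The energy of the separated reactants was raised by four tenths of a kcal/mol, a shift fitted to DFT on like steps.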